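Read the groups straight off the drawing: on and next to the reacting atoms you see an amidine carbon, a methylene carbon, the two nitrogens of an azo unit and a methyl group, in `[H]/N=[C:9](/N)[CH2:7]/[N:5]=[N:3]/C>>[H]/N=[C:9](/N)[N:3](C)[N:5]=[CH2:7]`.

A class means here the same pattern of bonds that form, break or change their order, between the same elements; its members are steps of two public data sets, computed anew.

What are you looking at on the left? The reactant is a neutral open chain, and the drawing holds no ring and no formal charge. C9 is the amidine carbon: it bears a doubly bonded nitrogen with its hydrogen and an amino group, and its third bond runs to C7. C7 is the methylene carbon, with two hydrogens, and it links C9 to N5. N5 and N3 are joined by a double bond, and N3 carries the methyl group.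

How many bonds take part? Four: one forms, one breaks and two change their order. Which of the two nitrogens takes up C9? It is N3, the one with the methyl group, two bonds away from C7. C7-C9 breaks and C9-N3 forms, and N3 now bears the methyl group, N5 and the amidine carbon. C7-N5 rises to a double bond and N5-N3 drops to a single bond, and C7 is left as a methylene end on N5. The amidine carbon keeps its doubly bonded nitrogen and its amino group.

Where do you find all four reacting atoms in one ring? At the saddle point of this step, where C9, C7, N5 and N3 form a ring of four atoms.

Gas phase, electronic energies, barriers from the minimum at the reactant end of the path; the geometries come from B3LYP-D3(BJ)/def2-SVP.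

At B3LYP/def2-SVP this step's barrier is 69.4 kcal/mol, at B3LYP-D3(BJ)/def2-SVP 68.7 kcal/mol: a move by -0.7 kcal/mol.

The class's own record, 30 steps computed alike: a median move of -0.5 kcal/mol, eight of ten from -1.1 kcal/mol to +0.3 kcal/mol: this step lies inside that span.

The class's median move, -0.5 kcal/mol, is small: what counts on a next step of this class computed alike is the allowance: the barrier at B3LYP/def2-SVP with the median added came within 0.8 kcal/mol of the barrier at B3LYP-D3(BJ)/def2-SVP in eight of ten or more of these steps.

On this step itself 69.4 kcal/mol with the median added gives 68.9 kcal/mol, 0.2 kcal/mol from the 68.7 kcal/mol at B3LYP-D3(BJ)/def2-SVP: within that allowance; taken as it is, the barrier at B3LYP/def2-SVP misses that at B3LYP-D3(BJ)/def2-SVP by 0.7 kcal/mol; this step is one of the 30 steps counted. With the geometries unchanged, a better level, ωB97M-V/def2-TZVP, gives this step a barrier of 76.6 kcal/mol.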